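On seeing `COC(C[N:5](C)C)OC.[CH3:9][Br:3]>>COC(C[N+:5](C)(C)[CH3:9])OC.[Br-:3]`, the forecaster thought of a tertiary nitrogen attacking a methyl carbon and displacing bromide in a single substitution. As drawn, from left to right, this step is a Menshutkin reaction (an amine with an alkyl halide). Partner A is `COC(C[N:5](C)C)OC`, which bears N5, and partner B is `[CH3:9][Br:3]`, which bears Br3 and C9. In the drawing, N5 carries two methyl groups and a two-carbon arm, and the end of that arm bears two methoxy groups. C9 is the methyl carbon, bonded to Br3 on the left of the arrow and to N5 on the right. So N5-C9 forms and C9-Br3 breaks, and the right side shows a positive nitrogen and a free bromide ion.

The forecaster mistakenly reasoned that the methoxy groups stood too remote to pull on N5, though on the β carbon they are close enough to pull inductively. It concluded from its premise that the nitrogen should behave like a simple tertiary amine. Methyl bromide would be the easiest kind of alkyl halide to attack, and bromide should leave well. The forecaster expected charge to build along the path, and it reasoned that polar surroundings would ease that charge. The barrier was expected to reflect the cost of desolvation and of pulling charges partly apart, with no penalty from the groups around N5. The forecaster reasoned that substitutions of this sort ran near-synchronously. C9-Br3 would have to stretch appreciably by the top of the climb, and N5-C9 should still be long there. The forecaster concluded that the transition state would be central.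

Now to what the calculation gives. For everything that comes next, energies are given in electronic energy at ωB97M-V/def2-TZVP//B3LYP-D3(BJ)/ma-def2-SVP (with p functions on hydrogen) in a conductor-like polarizable continuum model of acetonitrile, unless something else is named, and a barrier is counted from the separated molecules; the geometries were optimised in that medium too. The path runs in one stage. Between the two ends of the path stands a reaction energy of -23.7 kcal/mol in electronic energy between the separate, relaxed molecules of the two sides at ωB97M-V/def2-TZVP//B3LYP-D3(BJ)/ma-def2-SVP (with p functions on hydrogen) in a conductor-like polarizable continuum model of acetonitrile.

How high is the climb between those ends? Reshaping the two molecules for the transition state is the opening bill. The electronic distortion energy of partner B at B3LYP-D3(BJ)/ma-def2-SVP (with p functions on hydrogen) in a conductor-like polarizable continuum model of acetonitrile, 14.5 kcal/mol, is larger than that of partner A, 0.5 kcal/mol. On the energy balance, the 0.5 kcal/mol of electronic energy to distort partner A, the 14.5 kcal/mol of electronic energy to distort partner B and the electronic interaction energy of -10.7 kcal/mol between them add up to the barrier of 4.3 kcal/mol in electronic energy above the separated molecules at B3LYP-D3(BJ)/ma-def2-SVP (with p functions on hydrogen) in a conductor-like polarizable continuum model of acetonitrile. The barrier to carry forward is a 10.2 kcal/mol barrier in electronic energy above the separated molecules at ωB97M-V/def2-TZVP//B3LYP-D3(BJ)/ma-def2-SVP (with p functions on hydrogen) in a conductor-like polarizable continuum model of acetonitrile. The blind forecast of 22.0 kcal/mol for the barrier in electronic energy above the separated molecules at ωB97M-V/def2-TZVP//B3LYP-D3(BJ)/ma-def2-SVP (with p functions on hydrogen) in a conductor-like polarizable continuum model of acetonitrile was 11.8 kcal/mol too high.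

Next, the geometry at the top. The path starts with a C9-Br3 distance of 1.98 Å at the reactant end of the path and comes to a C9-Br3 distance of 2.33 Å at the transition state. The forecast of 2.45 Å for C9-Br3 was 0.12 Å too long, which counts as a hit. On the new bond, the optimised structure has an N5-C9 distance of 2.23 Å. The forecast of 2.10 Å for N5-C9 was 0.13 Å too short, which counts as a hit. At the other end of the path stands an N5-C9 distance of 1.51 Å at the product end of the path. Across the three reacting atoms the transition state has an angle N5-C9-Br3 of 180° at the transition state.

Two more questions remain, one on charge and one on the bonds. For both of them, the bond orders are of Wiberg's kind, in the IAO basis and the charges are IAO charges, at B3LYP-D3(BJ)/ma-def2-SVP (with p functions on hydrogen). The path opens with N5 with a charge of -0.23 e at the reactant end of the path, C9 with a charge of -0.39 e and Br3 with a charge of -0.15 e. The top of the climb has N5 with a charge of -0.13 e at the transition state, C9 with a charge of -0.28 e and Br3 with a charge of -0.53 e. Counted by molecule, partner A has given up 0.25 e of charge at the transition state, and partner B has taken up 0.25 e of charge at the transition state.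

And how far have the bonds come by then? The optimised structure shows N5-C9 with a bond order of 0.29 at the transition state and C9-Br3 with a bond order of 0.60. N5-C9 has made 30% of its change in bond order, and C9-Br3 has made 38% of its change in bond order. On average the two forming and breaking bonds stand at 34% of their change in bond order, with a synchronicity of 0.88 at the transition state. The blind forecast that the transition state would be central does not hold: this is an early transition state.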